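The labelled reaction `O=c1o[cH:3][cH:1][cH:8][cH:5]1.COC(=O)[C:2](OC(C)=O)=[CH2:4]>>COC(=O)[C@@:2]1(OC(C)=O)[C@@H:3]2OC(=O)[C@@H:5]([CH:8]=[CH:1]2)[CH2:4]1` puts a ring oxygen next to one reacting end of the first molecule, a carbonyl carbon next to its other reacting end, and two oxygen-bearing groups on a single reacting atom of the second molecule.

The step drawn here, read from left to right, is a Diels-Alder reaction of a 2-pyrone with an alkene.

Two molecules stand on the left. The pyrone `O=c1[cH:5][cH:8][cH:1][cH:3]o1` is a six-membered ring of five carbons and one oxygen. Its ring oxygen is bonded to C3 and its ring carbonyl carbon to C5, and each of these two reacting carbons carries one hydrogen. The alkene `[CH2:4]=[C:2](OC(C)=O)C(=O)OC` has a methylene end, C4, while C2 carries both the methyl ester group and the acetoxy group.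

One molecule stands on the right, `COC(=O)[C@:2]1(OC(C)=O)[CH2:4][C@@H:5]2[CH:8]=[CH:1][C@H:3]1OC2=O`. The new bonds are C5-C4 and C3-C2: C5 joins the methylene end, and C3 joins the carbon bearing the two oxygen-bearing groups. With the pyrone drawn in alternating double bonds, C1-C3 drops to a single bond, C5-C8 drops to a single bond, C4-C2 drops to a single bond, and C8-C1 rises to a double bond. No pair of atoms bonded on the left is unbonded on the right. The product is a bicycle with C3 and C5 as bridgeheads, linked by three bridges of two atoms each: the ring oxygen with the carbonyl carbon, C1 with C8, and C2 with C4. C2, C3 and C5 are drawn with defined configurations.

In this class two molecules become one; a single level serves throughout, B3LYP-D3(BJ)/def2-SVP in the gas phase, for geometries and harmonic frequencies too; the two reaction energies told here are taken between the separate, relaxed molecules of the two sides, as the product side's energy less the reactant side's; free energies are for ideal gases at 298.15 K, each species at 1 atm. A correction of +18.8 kcal/mol leads from this step's reaction energy of -26.5 kcal/mol in electronic energy to -7.7 kcal/mol in free energy. By itself the entropy term is +15.6 kcal/mol: of two molecules' translation and rotation only one molecule's is left in the product; the rest of the correction, +3.2 kcal/mol, is zero-point energy and thermal enthalpy. Over all 22,021 computed steps in which two molecules become one, whatever their class, none larger than 28 non-hydrogen atoms, the corrections centre on a median of +18.1 kcal/mol, with four in five between +16.1 kcal/mol and +19.7 kcal/mol; for a step whose class is not counted, that gives: electronic reaction energy plus 18.1 kcal/mol, margin 2.0 kcal/mol. That count is mostly of cycloadditions, though, and a whole class of any kind can lie outside its margin, often at about 15 kcal/mol. +18.8 kcal/mol is the median correction of 317 counted steps of this one class; four in five of them lie from +18.1 kcal/mol to +19.5 kcal/mol; this step's own correction lies inside that range. With the class known, add 18.8 kcal/mol to a further step's electronic reaction energy to get the one in free energy, with a margin of 0.7 kcal/mol (how far that range reaches from its median); the margins told here describe the correction's spread, not the reaction energy's accuracy. The coarser rule, worked on this step, gives -8.4 kcal/mol where the calculation has -7.7 kcal/mol: 0.7 kcal/mol apart, inside the coarser rule's margin of 2.0 kcal/mol. The class's rule on this step: -26.5 kcal/mol plus 18.8 kcal/mol gives -7.7 kcal/mol, which is the computed value to the tenth; here the class's rule comes nearer.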